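`[CH2:7]=[S+:9][O-:1].C[C:4](C)=[CH:5]C(F)(F)F>>C[C:4]1(C)[CH2:7][S:9][O:1][C@H:5]1C(F)(F)F`

`[CH2:7]=[S+:9][O-:1].C[C:4](C)=[CH:5]c1cccnc1>>C[C:4]1(C)[CH2:7][S:9][O:1][C@H:5]1c1cccnc1`

One class holds both reactions shown: taken from left to right as drawn, either one is a 1,3-dipolar cycloaddition of a sulfine (a thiocarbonyl oxide) to an alkene.

The trifluoromethyl member and the 3-pyridyl member share the same sulfine on the left-hand side, with the methylene carbon C7 doubly bonded to S9 and S9 carrying O1. In each, the second left-hand partner is an alkene whose carbon C4 bears two methyl groups and is doubly bonded to C5, and C5 bears one hydrogen and the group that varies. On the right-hand side of each reaction stands one molecule, in which C4, C7, S9, O1 and C5 make up a five-membered ring. Two bonds form, in both members alike: C7-C4 and O1-C5. C7-S9 drops to a single bond, and C4-C5 drops to a single bond; the positive charge drawn on S9 and the negative charge drawn on O1 are gone from the right-hand side. The one group changed is the substituent on C5. In the trifluoromethyl member it is a trifluoromethyl group; in the 3-pyridyl member it is a pyridine ring, joined through a ring carbon with one further ring carbon between that atom and the ring nitrogen. On both sides of both reactions the group stands directly on C5, an atom whose bonds change, and the fluorine atoms and the ring nitrogen lie further off.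

The four reaction energies are electronic energies, computed for the gas phase; one definition serves both members: right-hand side less left-hand side, taken between the separate, relaxed molecules of the two sides; the structures of reactants and products were optimised once, at B3LYP-D3(BJ)/def2-SVP, and both levels use them; lower means further towards the negative; at 1.0 kcal/mol or less apart, two reaction energies are too close to call.

For the reaction energy at M06-2X/def2-TZVP the calculation returns -34.9 kcal/mol for the trifluoromethyl member and -36.4 kcal/mol for the 3-pyridyl member, so that the 3-pyridyl member lies 1.5 kcal/mol lower.

At ωB97M-V/def2-TZVP, -33.4 kcal/mol is computed as the reaction energy of the trifluoromethyl member, -35.9 kcal/mol as that of the 3-pyridyl member; the 3-pyridyl member's reaction energy is the lower of the two, by 2.5 kcal/mol.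

Subtracting the trifluoromethyl member's reaction energy from the 3-pyridyl member's gives the energy of a formal exchange: the 3-pyridyl member's reaction forwards, the trifluoromethyl member's backwards.

The step from M06-2X/def2-TZVP to ωB97M-V/def2-TZVP changes the reaction energy of the trifluoromethyl member by +1.5 kcal/mol and that of the 3-pyridyl member by +0.5 kcal/mol; the difference reads -1.5 kcal/mol at M06-2X/def2-TZVP and -2.5 kcal/mol at ωB97M-V/def2-TZVP and so changes by 1.0 kcal/mol.

In this class, where 480 pairs of 376 reactions are counted, one reaction energy shifts by 0.6 kcal/mol and a pair's difference by 0.3 kcal/mol (median sizes); in eight pairs out of ten the difference changes by 0.7 kcal/mol at most; for the 354 pairs that can be ranked at M06-2X/def2-TZVP, the ranking at ωB97M-V/def2-TZVP is the same in 334, reversed in none and too close to call in 20; this pair is part of that count.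

On a further pair from this class, take the difference as it stands at M06-2X/def2-TZVP and use that value at ωB97M-V/def2-TZVP: eight pairs out of ten stay within 0.7 kcal/mol; in 334 of the 354 ranked pairs the lower member stays the same; single reaction energies are shifted at least twice as much, 0.6 kcal/mol against 0.3 kcal/mol in the median; whether either level is right in itself, these counts do not say.

In this pair the difference changes by 1.0 kcal/mol, outside the rule's 0.7 kcal/mol; the 3-pyridyl member stays the lower member, at M06-2X/def2-TZVP and at ωB97M-V/def2-TZVP.

How often such an estimate holds was counted on some computed cases of the class; for further cases it may hold less often.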